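Groups around the reacting atoms, read off as drawn: `C[Si](C)(C)C[S@:2]([CH2:8][CH:7]=[CH2:6])=[O:5]>>C[Si](C)(C)C[S:2][O:5][CH2:6][CH:7]=[CH2:8]`. As drawn, from left to right, this step is a [2,3]-sigmatropic rearrangement of an allylic sulfoxide or selenoxide (the Mislow-Evans type).

The reactant is a sulfoxide with two different carbon groups on sulfur. S2 holds O5 by a drawn double bond, an allyl group through C8, and a trimethylsilylmethyl group, whose methylene carbon stands between S2 and the silicon. S2 is drawn with a defined configuration. The allyl chain runs from C8, a methylene, to C7, a carbon with one hydrogen, and on to C6, a terminal methylene joined to C7 by the double bond. C6 and C8 each carry two hydrogens and no substituent. The silicon carries three methyl groups, and none of the atoms of the trimethylsilylmethyl group is among the labelled atoms: that group stays on S2 through the step.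

Five labelled atoms take part: S2, O5, C6, C7 and C8. As drawn, O5 is bonded to S2, S2 to C8, C8 to C7 and C7 to C6, which leaves O5 and C6 as the two ends of a chain. At the saddle point the reacting atoms form a ring of five atoms. C6-O5 forms and C8-S2 breaks. S2-O5 drops to a single bond, C6-C7 drops to a single bond, and C7-C8 rises to a double bond.

The product is an allyl sulfenate ester. New in it are the C6-O5 bond and the C7-C8 double bond; S2 now bears O5 and the trimethylsilylmethyl group, with no configuration marked, and C8 is the terminal methylene.

Geometries from B3LYP-D3(BJ)/def2-SVP; on them electronic energies in the gas phase, barriers from the reactant at its lowest located minimum. From M06-2X/def2-TZVP to ωB97M-V/def2-TZVP this step's barrier goes from 27.6 kcal/mol to 28.4 kcal/mol: by +0.8 kcal/mol. In its class, 99 steps computed alike, the same change comes to +0.4 kcal/mol in the median and to between -0.2 kcal/mol and +1.0 kcal/mol in eight of ten: this step lies inside that span. Between M06-2X/def2-TZVP and ωB97M-V/def2-TZVP the class's median move is small, +0.4 kcal/mol: on a next step of this class computed alike it is the allowance that counts: 0.6 kcal/mol around the barrier at M06-2X/def2-TZVP with the median added, as in eight of ten or more of these steps. On this step itself 27.6 kcal/mol with the median added gives 28.0 kcal/mol, 0.4 kcal/mol from the 28.4 kcal/mol at ωB97M-V/def2-TZVP: within that allowance; without the median added the miss is 0.8 kcal/mol; this step is itself among the 99 steps counted.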